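A: Begin with what the forecaster could see. It had the drawn reactant `C=[C:1](C)[N:5](C)[CH2:3][NH2:4]`, the two drawn products `C=NC` and `C=C(C)N`, and the list of bonds that change. It had no geometry, no energy and no frequency.

B: And what do the drawings alone say?

A: N5 carries a methyl group and sits between C1 and C3. C3 is a methylene carbon that also bears the amino nitrogen N4. C1-N4 forms. N5-C1 breaks. C3-N4 breaks. C3-N5 rises to a double bond. The reacting atoms C1, N5, C3 and N4 form a ring of four atoms at the transition state.

B: How did the forecaster get from there to a barrier?

A: The forecaster reasoned that a ring this small would be an awkward arrangement for the orbitals involved. It thought that the attack of N4 on C1 would get no help from polarity. The forecaster argued that the push would come mainly from the new double bond at C3. From this it expected a slow thermal shift without catalysis.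

B: And the two breaking bonds?

A: The forecaster thought that N4 should be well detached from C3 before it could reach C1, so it expected C3-N4 to be strongly stretched. It expected N5-C1 to be somewhat less stretched, since N5 was thought to be building its double bond to C3 as it departs.

B: Where on the path did it put the saddle point?

A: The forecaster reasoned that breaking and forming would be tightly coupled in a small ring. It judged the two sides to be neutral closed-shell species of like stability, so it expected a central transition state.

B: Then to the optimised structure. How long is the bond from the tertiary nitrogen to the vinyl carbon?

A: The minimum on the reactant side has an N5-C1 distance of 1.40 Å at the reactant end of the path, and the saddle point has an N5-C1 distance of 1.83 Å at the transition state. The forecast of 1.90 Å for N5-C1 was 0.07 Å too long, which counts as a hit.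

B: And the aminal bond to N4?

A: It begins with a C3-N4 distance of 1.46 Å at the reactant end of the path, and at the top of the path the calculation finds a C3-N4 distance of 1.55 Å at the transition state. On this bond, the forecast of 1.95 Å for C3-N4 was 0.40 Å too long.

B: What of the new bond?

A: The saddle point shows a C1-N4 distance of 1.59 Å, against a C1-N4 distance of 1.40 Å at the product end of the path.

B: Which motion carries the molecule over the top?

A: The structure has a single imaginary frequency of 400i cm-1. In that mode, N5-C1 makes up 75% of the stretching of the three forming and breaking bonds in the imaginary mode, and C3-N4 makes up 7% of the stretching of the three forming and breaking bonds in the imaginary mode.

B: How far have the bonds come, counted by something other than length?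

A: A word on definitions: by bond order is meant the Wiberg bond order in the IAO basis, by charge the IAO charge, at B3LYP-D3(BJ)/def2-SVP. On that count, C1-N4 stands at 68% of its change in bond order at the transition state, N5-C1 stands at 54% of its change in bond order and C3-N4 stands at 16% of its change in bond order. As for the sequence, along the path C3-N4 lags behind N5-C1, and along the path C3-N4 lags behind C1-N4.

B: Is there a pause anywhere between the two ends?

A: The path has a single stage.

B: And the average over the three bonds?

A: The three forming and breaking bonds have made 46% of their change in bond order on average at the transition state. Regarding the position of the saddle point, the blind forecast that the transition state would be central holds: this is a central transition state.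

B: Do the charges on the two nitrogens move?

A: N5 goes from a charge of -0.18 e on N5 at the reactant end of the path to a charge of -0.41 e on N5 at the transition state. N4 goes from a charge of -0.56 e on N4 at the reactant end of the path to a charge of -0.27 e on N4 at the transition state.

B: Now the energies. Under which convention?

A: For these, what follows is electronic energy at ωB97M-V/def2-TZVP on geometries from B3LYP-D3(BJ)/def2-SVP in the gas phase wherever nothing else is named, with each barrier counted from the minimum at the reactant end of the path. The two ends of the path are separated by a 12.6 kcal/mol reaction energy in electronic energy between the minima at the two ends of the path at ωB97M-V/def2-TZVP//B3LYP-D3(BJ)/def2-SVP in the gas phase. At this level, the product end lies further above the reactant end than the forecaster's guess of like stability implied.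

B: How high is the climb?

A: The computed result is a barrier in electronic energy above the minimum at the reactant end of the path at ωB97M-V/def2-TZVP//B3LYP-D3(BJ)/def2-SVP in the gas phase that comes to 70.7 kcal/mol. The blind forecast of 38.0 kcal/mol for the barrier in electronic energy above the minimum at the reactant end of the path at ωB97M-V/def2-TZVP//B3LYP-D3(BJ)/def2-SVP in the gas phase was 32.7 kcal/mol too low.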